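On seeing `C/[N+:6]([CH2-:7])=[CH:4]/C.c1cc(C[C:9]#[CH:3])co1>>C[N:6]1[CH2:7][C:9](Cc2ccoc2)=[CH:3][C@H:4]1C`, the forecaster reasoned that a ylide with no stabilising electron-withdrawing group should be a high-lying, strongly nucleophilic dipole.

The step drawn here, read from left to right, is a 1,3-dipolar cycloaddition of an azomethine ylide to an alkyne.

Partner A is `[CH2-:7]/[N+:6](C)=[CH:4]\C`, which bears C4, N6 and C7, and partner B is `[CH:3]#[C:9]Cc1ccoc1`, which bears C3 and C9.

Let us read both structures slowly, because every later question hangs on which atom carries what. In partner A, C4 carries a methyl group and one hydrogen, and C7 is a methylene end with the formal negative charge. N6 stands between them, with a methyl group of its own and the formal positive charge. In partner B, C3 is the terminal alkyne carbon with its hydrogen, and C9 carries the methylene link to the furan ring. Two bonds form, C4-C3 and C7-C9, and a five-membered ring closes through C4, N6, C7, C9 and C3. In the same step C4-N6 drops to a single bond, and C3-C9, a triple bond on the left, is drawn as the ring double bond on the right.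

Now we follow the forecast through, with the board still free of numbers. The forecaster judged the alkyne to be an unactivated terminal one, with the furylmethyl group as a spectator. The forecaster concluded that such a pair should react readily, and it put a figure on the barrier above the complex of the two partners.

Next came the two distances at the transition state. The forecaster reasoned that the methyl group on C4 should make that end of the ylide the more nucleophilic carbon. C3 was expected to have the largest share of the empty alkyne orbital and the easiest access. The forecaster therefore expected a shorter C4-C3 distance than C7-C9 distance at the transition state.

Last came the look of the transition state. A ready addition and a strongly exothermic ring closure should give a saddle point close to the separated partners; the forecaster judged it early.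

We leave the forecast there and open the calculation, taking the questions one at a time. We start with the geometry of the saddle point and with the bond that closes at the methyl-bearing carbon.

The optimised structure has C4-C3 at 2.49 Å at the transition state.

The forecast of 2.25 Å for C4-C3 turned out 0.24 Å too short.

We move across the ring to the methylene end, where the saddle point has C7-C9 at 2.48 Å.

The forecast of 2.45 Å for C7-C9 turned out 0.03 Å too short, which counts as a hit.

For scale, we write beside these the finished ring, with C4-C3 at 1.51 Å at the product end of the path and C7-C9 at 1.51 Å.

Our next question is how high this saddle point stands.

What follows is electronic energy at ωB97M-V/def2-TZVP on geometries from B3LYP-D3(BJ)/def2-SVP in the gas phase, with each barrier counted from the complex of the two partners, wherever nothing else is named.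

The barrier in electronic energy above the complex of the two partners in the gas phase, always with the saddle point and the minima on both sides as optimised at B3LYP-D3(BJ)/def2-SVP, comes to 5.6 kcal/mol at B3LYP-D3(BJ)/def2-SVP, 7.3 kcal/mol at M06-2X/6-311+G(d,p), 4.1 kcal/mol at PBE0-D3(BJ)/def2-SVP, 5.2 kcal/mol at PBE0-D3(BJ)/def2-TZVP and 7.1 kcal/mol at ωB97M-V/def2-TZVP.

The blind forecast of 11.0 kcal/mol for the barrier in electronic energy above the complex of the two partners at ωB97M-V/def2-TZVP//B3LYP-D3(BJ)/def2-SVP in the gas phase turned out 3.9 kcal/mol too high.

Over the whole step, the calculation has a reaction energy that comes to -80.4 kcal/mol between the minima at the two ends of the path, in electronic energy at ωB97M-V/def2-TZVP//B3LYP-D3(BJ)/def2-SVP in the gas phase.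

We turn now to the electrons, and we fix our terms before anything else goes on the board.

Bond orders are Wiberg bond orders in the IAO basis and charges are IAO charges, at B3LYP-D3(BJ)/def2-SVP.

The frontier orbitals come next. For partner A we write the HOMO of partner A at -4.1 eV at B3LYP-D3(BJ)/def2-SVP and the LUMO of partner A at 0.2 eV at B3LYP-D3(BJ)/def2-SVP. For partner B we write the HOMO of partner B at -6.4 eV at B3LYP-D3(BJ)/def2-SVP and the LUMO of partner B at 0.1 eV at B3LYP-D3(BJ)/def2-SVP. Across the pair, the gap from the HOMO of partner B to the LUMO of partner A at B3LYP-D3(BJ)/def2-SVP, 6.6 eV, is larger than the gap from the HOMO of partner A to the LUMO of partner B at B3LYP-D3(BJ)/def2-SVP, 4.2 eV.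

At the saddle point, partner A has given up 0.15 e of charge at the transition state, and partner B has taken up 0.15 e of charge at the transition state.

What remains is how far the bonds have come. For the two new bonds the computed structure has a C4-C3 bond order of 0.21 at the transition state and a C7-C9 bond order of 0.22. The bonds already present stand at a C4-N6 bond order of 1.33, a C3-C9 bond order of 2.63 and a C7-N6 bond order of 1.32.

C4-C3 has made 20% of its change in bond order, and C7-C9 has made 21% of its change in bond order.

On average the two forming bonds stand at 20% of their change in bond order.

C7-C9 and C4-C3 are about equally far along at the transition state, and the structure has a synchronicity of 0.99 at the transition state.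

The path has a single stage.

As for the look of the saddle point, the blind forecast that the transition state would be early holds: the saddle point is early.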